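Where does the saddle point of this step lie between its two ends, and what does it cost to reach it?

The step as drawn is `C[C:5]([CH3:1])=[C:10](C)[N-:8][N+:3]#[C:7]c1ccccc1>>C[C:5](=[CH2:1])/[C:10](C)=[N:8]\[N:3]=[CH:7]\c1ccccc1`. As drawn, from left to right, this step is a [1,6] shift of hydrogen from a methyl group, cis to the dipole on the far carbon of the vinyl group, to the nitrile carbon of an N-vinyl nitrile imine, giving an azine. This shift is one of two rival steps of this nitrile imine, and this calculation does not show it to beat the other, ring closure to a 4H-pyrazole.

Read the drawing atom by atom. C1 is a methyl carbon on C5, and it carries H1. C5 bears a second methyl group and is double-bonded to C10, which holds a third methyl group and N8. N8 has the formal negative charge and N3 the formal positive one. N3 is triple-bonded to C7, which carries the phenyl ring.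

Two changes are plain: H1-C1 breaks and H1-C7 forms. The chain between them has to reorganise as well: C1-C5 rises to a double bond, C5-C10 drops to a single bond, C10-N8 rises to a double bond, and N3-C7, triple in the reactant, is double in the product. N8-N3 is drawn single on both sides.

How long are the two bonds to H1 at the saddle point? The scale for them is an H1-C1 distance of 1.11 Å at the reactant end of the path and an H1-C7 distance of 1.10 Å at the product end of the path. The structure in between has H1-C7 at 1.40 Å and H1-C1 at 1.32 Å at the transition state.

Lengths of two different bonds still leave open how far each has travelled. Charges are IAO charges and bond orders are Wiberg bond orders in the IAO basis, at B3LYP-D3(BJ)/def2-SVP. H1-C7 has covered 43% of the way to its product bond order at the transition state, and H1-C1 has covered 45% of the way to its product bond order. Has one of the two come further? H1-C1 and H1-C7 are about equally far along at the transition state. Where, then, does the structure stand on the path? On average the two forming and breaking bonds stand at 44% of their change in bond order at the transition state, and the saddle point is central.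

Does the charge on H1 shift as it moves? The calculation sets a charge of 0.13 e on H1 at the reactant end of the path beside a charge of 0.12 e on H1 at the transition state.

What of the chain at that same point? Its carbon end stands with C1-C5 with a bond order of 1.27, C5-C10 with a bond order of 1.46 and C10-N8 with a bond order of 1.29. Towards the phenyl ring there is N8-N3 with a bond order of 1.38 and N3-C7 with a bond order of 1.90. Do these changes fall into separate stages? Along the path the bonds change in one stage.

Now the cost. Here the level is ωB97M-V/def2-TZVP//B3LYP-D3(BJ)/def2-SVP in the gas phase, energies are told in electronic energy and a barrier is measured from the minimum at the reactant end of the path, save where something else is named. Reaching this saddle point means a barrier that comes to 21.7 kcal/mol in electronic energy above the minimum at the reactant end of the path at ωB97M-V/def2-TZVP//B3LYP-D3(BJ)/def2-SVP in the gas phase.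

And where does the step end? The azine closes the path with a reaction energy of -31.1 kcal/mol in electronic energy between the minima at the two ends of the path at ωB97M-V/def2-TZVP//B3LYP-D3(BJ)/def2-SVP in the gas phase.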